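On the left of `N#Cc1cccc([N+:7]([CH-:9][CH:1]=[CH2:3])=[CH2:4])c1>>N#Cc1cccc([N:7]2[CH:9]=[CH:1][CH2:3][CH2:4]2)c1`, a phenyl ring sits on N7, and that ring carries a cyano group meta to N7. As drawn, from left to right, this step is a 1,5-electrocyclisation of a C-vinyl azomethine ylide. The reactant is one neutral molecule with two formal charges, a plus on N7 and a minus on C9. N7 is joined to C4 by a double bond, and C1 is joined to C3 by another. C4 and C3 are both bare methylene ends, each with two hydrogens, while C9 and C1 each carry one hydrogen. The chain C4, N7, C9, C1, C3 has five atoms, and the phenyl ring on N7 is the one substituent anywhere along it; neither methylene end bears a group of any kind. On the right stands `N#Cc1cccc([N:7]2[CH:9]=[CH:1][CH2:3][CH2:4]2)c1`, again one molecule, now with no formal charge on any atom. The new bond is C4-C3, which joins the two methylene ends of the chain, so a five-membered ring closes with N7 in it. No bond is gone on the product side. N7-C4 drops to a single bond. C1-C3 drops to a single bond. C9-C1 rises to a double bond, and in the ring this double bond stands directly on N7. The level is B3LYP-D3(BJ)/def2-SVP in the gas phase, for geometries and harmonic frequencies too; both reaction energies are differences between the reactant and the product, each at its lowest located minimum, product side less reactant side; throughout this class one molecule becomes another. The correction of this step is +2.5 kcal/mol: its reaction energy is -44.8 kcal/mol in electronic energy and -42.3 kcal/mol with zero-point energy. Every vibration keeps some energy even at absolute zero, its zero-point energy; the number of molecules stays the same, so no free motion is traded for vibration: the correction comes from vibrations that have grown stiffer or softer. Leaving the class aside and counting all 14,077 computed steps in which one molecule becomes another, none larger than 26 non-hydrogen atoms, around a median of 0.0 kcal/mol, four in five of the corrections lie from -0.9 kcal/mol to +1.8 kcal/mol; a step of an unknown class can go by its electronic reaction energy alone, give or take 1.8 kcal/mol. +2.1 kcal/mol is the median correction of 124 counted steps of this one class; four in five of them lie from +1.8 kcal/mol to +2.5 kcal/mol; this step's own correction lies at the upper end of that range. The finer rule puts the reaction energy with zero-point energy of a further step of the class at its electronic reaction energy plus 2.1 kcal/mol, margin 0.4 kcal/mol, as far as that range reaches from the median; it is the correction's spread that the margin measures: how accurate the reaction energy is at this level is another matter. Worked on this step, the rule by the count of molecules keeps -44.8 kcal/mol; computed: -42.3 kcal/mol; 2.5 kcal/mol apart, outside the count's margin of 1.8 kcal/mol. The class's rule, worked likewise: -44.8 kcal/mol plus 2.1 kcal/mol gives -42.7 kcal/mol, 0.4 kcal/mol from the computed -42.3 kcal/mol, inside the class's margin of 0.4 kcal/mol; of the two the class's rule lands nearer.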